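`CC[C:6](=[O:1])[CH-:3][N+:8]#[C:5]c1c(F)c(F)c(F)c(F)c1F>>CC[c:6]1[o:1][c:5](-c2c(F)c(F)c(F)c(F)c2F)[n:8][cH:3]1`

`CC[C:6](=[O:1])[CH-:3][N+:8]#[C:5]c1ccccc1OC>>CC[c:6]1[o:1][c:5](-c2ccccc2OC)[n:8][cH:3]1`

One class holds both reactions shown: taken from left to right as drawn, either one is a ring closure of a C-acyl nitrile ylide to an oxazole.

One change between the two structures: the aryl group on C5, pentafluorophenyl in the pentafluorophenyl member, 2-methoxyphenyl in the 2-methoxyphenyl member.

Left-hand side: an open chain. O1 is double-bonded to C6, C6 is bonded to C3, C3 to N8, and N8 is triple-bonded to C5. C3 carries one hydrogen and a formal negative charge, N8 a formal positive charge.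

Right-hand side: a neutral five-membered ring, the oxazole, running O1, C5, N8, C3, C6 and back to O1. Both formal charges are gone.

New on the right: C5-O1, which closes the ring. No pair of atoms loses its connection. Writing the ring with localised bonds, three bonds change type: C6-O1 drops to a single bond, C3-C6 rises to a double bond, and C5-N8 drops from triple to double.

Where the varied group stands: directly on C5, an atom whose bonds change, on both sides. On the left, C5 is the end of the chain; on the right, it is the ring carbon between O1 and N8. In the pentafluorophenyl member, fluorine occupies all five free positions of the benzene ring. In the 2-methoxyphenyl member, the methoxy group stands on the benzene carbon next to the one bonded to C5, so one atom further off.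

Neither the kind of energy nor the medium changes: each number is an electronic reaction energy in the gas phase; lower means more negative or less positive, and a lower member is named only where the two differ by more than 1.0 kcal/mol; a reaction energy is, for both members, the difference between the reactant and the product, each at its lowest located minimum, left-hand side subtracted from right-hand side; the same structures, those optimised at B3LYP-D3(BJ)/def2-SVP, are used at both levels.

The pentafluorophenyl member's reaction energy at B3LYP/def2-SVP amounts to -38.7 kcal/mol, the 2-methoxyphenyl member's to -36.0 kcal/mol; the pentafluorophenyl member's reaction energy is the lower of the two, by 2.7 kcal/mol.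

Taken at B3LYP-D3(BJ)/def2-SVP, the reaction energy is -38.4 kcal/mol in the pentafluorophenyl member's case and -37.0 kcal/mol in the 2-methoxyphenyl member's; the difference comes to 1.4 kcal/mol, and the lower value belongs to the pentafluorophenyl member.

The difference, the 2-methoxyphenyl member's reaction energy less the pentafluorophenyl member's, is what a formal exchange would cost or give: the 2-methoxyphenyl member's reaction forwards together with the pentafluorophenyl member's backwards.

The pentafluorophenyl member's reaction energy shifts by +0.3 kcal/mol between B3LYP/def2-SVP and B3LYP-D3(BJ)/def2-SVP; the 2-methoxyphenyl member's shifts by -1.0 kcal/mol; the difference between the two changes by 1.3 kcal/mol, from +2.7 kcal/mol to +1.4 kcal/mol.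

In this class, where 40 pairs of 41 reactions are counted, a pair's difference changes by a median of 0.5 kcal/mol, against 0.6 kcal/mol for a reaction energy alone, both as sizes; in eight pairs out of ten the change is 0.7 kcal/mol or less; of 26 pairs with a lower member at B3LYP/def2-SVP, that member is still the lower at B3LYP-D3(BJ)/def2-SVP in 25, the other one in none, and the call is too close in 1; this pair was itself counted for the class.

If a further pair from the class is to be judged, the difference at B3LYP/def2-SVP serves as the estimate at B3LYP-D3(BJ)/def2-SVP, to within 0.7 kcal/mol eight times out of ten; of the 26 ranked pairs the ranking survives in 25; single reaction energies are shifted more, but less than twice as much: 0.6 kcal/mol against 0.5 kcal/mol in the median; what is measured is the change of level, not the error of either level.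

This pair: a change of 1.3 kcal/mol in the difference, outside the 0.7 kcal/mol that covers eight pairs in ten; and the pentafluorophenyl member keeps the lower reaction energy from B3LYP/def2-SVP to B3LYP-D3(BJ)/def2-SVP.

How often such an estimate holds was counted on some computed cases of the class; for further cases it may hold less often.

On the same geometries the more reliable ωB97M-V/def2-TZVP gives reaction energies of -47.0 kcal/mol for the pentafluorophenyl member and -45.2 kcal/mol for the 2-methoxyphenyl member.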